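The forecaster saw the drawn reaction, the bonds that change, the level and the medium. It saw no number of the calculation. I begin with those same structures: `c12cccnc2c(N[C@H](C)CCCN2C(=O)[C@@H]([N:5](CCC[CH2:9][Br:6])C2(C)C)C)cc(c1)OC>>N([C@H](C)CCCN1C(C)(C)[N+:5]2([CH2:9]CCC2)[C@@H](C)C1=O)c1c2ncccc2cc(c1)OC.[Br-:6]`

The drawing shows a displacement of bromide by an amine of the same chain, which closes a ring.

I read the drawing. A chain of four carbons joins N5 to Br6. C9 is the chain carbon that carries Br6. Two bonds change: N5-C9 forms and C9-Br6 breaks. The product has a new ring of five members. The reactant is neutral. The products are a cation, with the positive charge on N5, and a bromide anion.

Now I retell the forecast, before any number. The forecaster reasoned that the barrier would pay for the whole separation of charge. It judged N5 to be a poor nucleophile because both of its ring neighbours carry methyl groups. It thought the carbonyl and the second nitrogen would weaken the lone pair of N5. It expected an open primary carbon and a good leaving group to help. It thought the pull between bromide and the ammonium centre would be the only real stabilisation. The forecaster concluded with one value for the barrier.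

Then it turned to the two bonds. The forecaster reasoned that bromide would have to depart far enough to carry the negative charge. It expected a strong stretch of C9-Br6 at the saddle point. It expected N5-C9 to be fairly well formed there. It thought the methyl groups around N5 would lengthen N5-C9 slightly.

That is the forecast. I turn to the calculation.

Behind coordinates and energies stands a neural network potential named OrbMol v2. Barriers start from the path's first minimum, in gas-phase free energy (low modes after Grimme, 1 atm and 298 K), save where noted.

I take the energy of the step. The calculation yields a 31.1 kcal/mol barrier. The blind forecast of 29.0 kcal/mol for the barrier lies 2.1 kcal/mol under the calculated value. For the step as a whole, next comes a 13.9 kcal/mol reaction energy, between the path's two minima, where the products stay together as an ion pair. The path was followed from one starting conformer.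

I move to the geometry. The Wiberg bond orders stem from GFN2-xTB.

Now the bond that breaks. The reactant has C9-Br6 measuring 1.95 Å at the path's start. The saddle point has C9-Br6 at 2.54 Å at the transition state. The forecast of 2.65 Å for C9-Br6 is 0.11 Å longer than the calculated value. In the same picture I read a bond order of 0.51 for C9-Br6.

Now the bond that forms. The product has N5-C9 measuring 1.52 Å at the end of the path. The saddle point carries a bond order of 0.38 for N5-C9 in the transition state. Its length there is an N5-C9 distance of 1.96 Å at the saddle point. The forecast of 2.05 Å for N5-C9 is 0.09 Å longer than the calculated value. The potential stands in for ωB97M-V/def2-TZVPD. The uphill reaction energy belongs to the gas phase. A polar solvent stabilises the ammonium and bromide ions, and there such a ring closure runs downhill.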